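`C[SiH:1](C)[CH2:9]/[CH:7]=[CH:2]/c1ccc(Cl)cc1>>C[SiH:1](C)[C@@H:2](c1ccc(Cl)cc1)[CH:7]=[CH2:9]`

`C[SiH:1](C)[CH2:9]/[CH:7]=[CH:2]/c1cccc([N+](=O)[O-])c1>>C[SiH:1](C)[C@H:2](c1cccc([N+](=O)[O-])c1)[CH:7]=[CH2:9]`

Read from left to right, both reactions drawn here are of one class: each is a 1,3-silyl shift of an allylsilane.

The single change between the two structures is the aryl group on C2: a 4-chlorophenyl group in the 4-chlorophenyl member and a 3-nitrophenyl group in the 3-nitrophenyl member. The chlorine of the 4-chlorophenyl member stands para to the ring carbon bonded to C2, and the nitro group of the 3-nitrophenyl member stands meta to that carbon. Each reactant is an allylsilane. Si1 carries two methyl groups and a hydrogen and is bonded to the methylene carbon C9; C9 is bonded to C7, and C7 is joined to C2 by a double bond. C2 carries one hydrogen and the aryl group. In both reactions silicon passes from one end of this three-carbon chain to the other: the Si1-C2 bond forms and the Si1-C9 bond breaks. Along the chain, C7-C2 drops to a single bond and C9-C7 rises to a double bond. The two methyl groups and the hydrogen on Si1 stay in place. The changed group therefore sits directly on a reacting atom, C2, whereas its chlorine or nitro group lies further off, on the ring. Each product is again an allylsilane: C2, now a stereocentre, bears Si1, the aryl group, a hydrogen and a vinyl group made up of C7 and C9.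

The two barriers have the same kind of zero: the reactant at its lowest located minimum; the numbers compared are barriers at B3LYP-D3(BJ)/def2-SVP in the gas phase; at 1.0 kcal/mol or less a gap counts as too close to call; each structure is optimised at B3LYP-D3(BJ)/def2-SVP, and the harmonic frequencies are computed on it at the same level; to get the zero-point-corrected energy, the harmonic vibrations' zero-point energy is added to the electronic energy.

In electronic energy the calculation gives 48.2 kcal/mol for the 4-chlorophenyl member and 46.9 kcal/mol for the 3-nitrophenyl member: the two lie 1.3 kcal/mol apart, and the 3-nitrophenyl member has the lower barrier.

The 4-chlorophenyl member's barrier stands at 47.0 kcal/mol and the 3-nitrophenyl member's at 45.9 kcal/mol in the zero-point-corrected energy: the two lie 1.1 kcal/mol apart, and the 3-nitrophenyl member has the lower barrier.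

The change from electronic energy to the zero-point-corrected energy moves the 4-chlorophenyl member's barrier by -1.2 kcal/mol and the 3-nitrophenyl member's by -1.0 kcal/mol; the gap, the 3-nitrophenyl member's barrier less the 4-chlorophenyl member's, goes from -1.3 kcal/mol to -1.1 kcal/mol: a move of 0.2 kcal/mol.

Taking the counted pairs of the class together, 245 pairs of 186 reactions, barriers move by 1.0 kcal/mol in the median, gaps by 0.1 kcal/mol, each taken without its sign; in eight of ten pairs the gap moves by 0.2 kcal/mol at most; among the 158 pairs with a called gap in electronic energy the order is the same in the zero-point-corrected energy for 152, the other way round for none and too close to call for 6; this pair is one of those counted.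

Should a further pair of this class come up, carry the gap over from electronic energy to the zero-point-corrected energy unchanged and allow 0.2 kcal/mol, which covers eight cases of ten; against a gap's 0.1 kcal/mol, a barrier's own median move is 1.0 kcal/mol: twice as much or more; the 0.2 kcal/mol comes from the spread of the gaps' moves and says nothing of the error of the harmonic treatment.

The gap of this pair moves by 0.2 kcal/mol, which lies within the 0.2 kcal/mol that covers eight cases of ten; the order of the two holds, with the 3-nitrophenyl member the lower in electronic energy as in the zero-point-corrected energy.

How often such an estimate holds was counted on some computed cases of the class; for further cases it may hold less often.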